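Notes to self, one molecule in and one molecule out: `[H]/N=[CH:1]\[C:5](C)(C)[CH:4]=[O:3]>>[H]/N=[CH:1]\[O:3][CH:4]=[C:5](C)C`, and on the left C5 is a quaternary carbon carrying two methyl groups, flanked by the imine carbon C1 and the aldehyde carbon C4. The class of this step gathers steps that start from one molecule, drawn from two public data sets and recomputed at one level, in each of which, as here, a carbon-oxygen bond forms, a carbon-carbon bond breaks, a carbon-carbon single bond becomes a double bond and a carbon-oxygen double bond becomes a single bond. For the class it counts which bonds change and which of them share an atom, nothing else in the molecule; no member has more than 10 non-hydrogen atoms. Now the atoms in detail. C1 bears one hydrogen and a double bond to a nitrogen, and that nitrogen bears one hydrogen of its own. C4 bears one hydrogen and a double bond to O3, and O3 has no other neighbour. C5 bears no hydrogen at all, and it stands between C1 and C4, which share no bond as drawn. The four reacting atoms make an open chain, C1, C5, C4, O3, with C1 and O3 as its two ends. Those two ends are the atoms that become joined: C1-O3 forms. C5-C1 breaks. C5-C4 rises to a double bond and C4-O3 drops to a single bond. At the saddle point the reacting atoms form a ring of four atoms. What is new in the product `[H]/N=[CH:1]\[O:3][CH:4]=[C:5](C)C` is the oxygen bridge between C1 and C4, and the carbon-carbon double bond that carries the two methyl groups at its C5 end. The two barriers told here count from the minimum at the reactant end of the path; in this class one molecule passes through the saddle point; all at B3LYP-D3(BJ)/def2-SVP, geometries and harmonic frequencies too, as an ideal gas at 298.15 K and 1 atm. To reach a free energy of activation the electronic barrier is corrected for zero-point energy, for thermal enthalpy and, through minus the temperature times its change, for entropy. This step has an electronic barrier of 62.7 kcal/mol; in free energy it stands at 61.4 kcal/mol: a correction of -1.3 kcal/mol. Over 244 counted steps of the class: a median correction of -1.8 kcal/mol, -3.2 kcal/mol to -0.4 kcal/mol for four in five; this step's correction lies inside that range. Taking 1.8 kcal/mol off the electronic barrier of each of these steps gave the one in free energy to within 1.4 kcal/mol in at least four cases in five: the margin to keep. Here: 62.7 kcal/mol less 1.8 kcal/mol leaves 60.9 kcal/mol, against 61.4 kcal/mol computed: 0.5 kcal/mol apart, inside the margin.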